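How high is the barrier out of this chair? I turn to the drawing.

`c1c(ncc2c(Cl)cccc12)Nc1cnc(C#N)c(n1)[O:5][C@@H:4]1[CH2:1][CH2:8][CH2:7][NH:3][CH2:6]1`

I find a ring of five carbons and a nitrogen. An oxygen on C4 ties that ring to a pyrazine with a nitrile, and an amino link leads on to a chlorinated isoquinoline. I trace the moving part round the ring: C4-C6-N3-C7-C8-C1. What happens here is a piperidine ring moving out of its chair. In the chair, O5 on C4 is axial and H3 on N3 is axial. OrbMol v2 (a neural network potential) gave both geometries and energies. A chair with an axial group need not be the lower of the ring's two chairs.

The forecaster, who saw only the drawing and the motion, first read O5 and H3 as partners across C6 on one face of the ring, with the hydrogen on nitrogen reaching towards the ether oxygen and the adjacent pyrazine nitrogen in a weak electrostatic contact. It judged the usual penalty for an axial group to be small here, as the only other partner on that face was a hydrogen on C8, and it took the start to be a fairly well-stabilised minimum. Leaving the chair meant passing a half-chair-like geometry with several near-eclipsed ring bonds, the forecaster reasoned. Nitrogen's smaller torsional cost was thought to trim that toll, while partial loss of the contact between H3 and O5 was thought to add to it, leaving a net barrier a little above the plain-ring value. The twist-boat was expected to keep some torsional strain. Relief at C8 and a reorienting aryloxy group were counted as gains, and the lost stabilisation was taken to cancel them roughly.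

Now I open the calculation. I check the geometry first. A chair lies at the start and a twist-boat at the end. The ring's puckering amplitude moves from 0.53 Å through 0.53 Å at the transition state to 0.74 Å. The sum of the three bond angles at N3 goes from about 330° in the chair to 333° at the saddle point and to about 335° in the twist-boat. The potential approximates ωB97M-V/def2-TZVPD. Next I turn to the energies. The measure is gas-phase electronic energy, from the starting minimum. I find a barrier of 10.4 kcal/mol. The path was traced from a single initial conformer. The guess for the barrier, 10.8 kcal/mol, was 0.4 kcal/mol too high. The second minimum sits 5.6 kcal/mol above the first. The forecast of 5.8 kcal/mol for the end minus the start came out 0.2 kcal/mol too high. I also read a barrier of 4.8 kcal/mol for the way back. This is the first leg of a ring inversion; the way on to the other chair was not computed.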